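Which bonds have to be made and broken in the step `N/[N:4]=[CH:8]\N[NH:9][CH:2]=O>>N[N:4]([CH:2]=O)[CH:8]1N[NH:9]1`? Its class: steps of two public data sets, computed anew, in which bonds between the same elements form, break and change their order in the same pattern. Here is the answer for this step, read straight off the labels. N9-C8 forms, C2-N4 forms, N9-C2 breaks, and C8-N4 drops to a single bond.

What is the reactant? It is an open, neutral chain with no ring anywhere. At one end stands an amino group on N4. N4 carries the double bond to C8 and has no hydrogen. C8 bears one hydrogen and a single bond to an unlabelled nitrogen, which bears one hydrogen of its own and links on to N9. N9 bears one hydrogen as well, and it carries the formyl group, whose carbon is C2, with its hydrogen and its double bond to oxygen.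

Which atoms stay out of the changes? You can set aside the amino group and the unlabelled nitrogen: the amino group stays on N4, and the unlabelled nitrogen stays between C8 and N9. Does any hydrogen change place? No: every hydrogen stays on the same atom on both sides of the arrow. The carbon-oxygen double bond of the formyl group also stands unchanged.

What does the product look like? It has a new three-membered ring, made of C8, N9 and the unlabelled nitrogen, and the formyl group now stands on N4, which bears three single bonds and no hydrogen.

What about the path between them? At the saddle point, N9, C8, N4 and C2, the reacting atoms, form a ring of four atoms.

Barriers from the minimum at the reactant end of the path, in electronic energy, in the gas phase, on geometries optimised at B3LYP-D3(BJ)/def2-SVP. The barrier of this step: 80.2 kcal/mol at B3LYP/def2-SVP; 79.3 kcal/mol at B3LYP-D3(BJ)/def2-SVP; the move, -0.9 kcal/mol. Its class, 101 steps computed alike, has a median of -0.6 kcal/mol for that change, with eight of ten from -1.7 kcal/mol to +0.2 kcal/mol: this step lies inside that span. A next step of this class computed alike: its barrier at B3LYP/def2-SVP plus the class's median, give or take 1.1 kcal/mol, is what to expect at B3LYP-D3(BJ)/def2-SVP: it held in eight of ten or more of these steps. For this step too the sum came within the allowance: 79.6 kcal/mol, 0.3 kcal/mol from its barrier at B3LYP-D3(BJ)/def2-SVP; taken as it is, the barrier at B3LYP/def2-SVP misses that at B3LYP-D3(BJ)/def2-SVP by 0.9 kcal/mol; this step is itself among the 101 steps counted.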